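The diene `O=S(=O)(c1ccccc1)[C:6]([CH:8]=[CH2:3])=[CH2:5]` carries a phenylsulfonyl group on the internal carbon C6. That carbon is bonded to the terminal methylene carbon C5 and to C8, and C8 is bonded to the other terminal methylene carbon, C3. C5 therefore stands one bond from the sulfonyl-bearing carbon, while C3 stands two bonds from it. The partner `FC[CH:2]=[O:1]` is an aldehyde: C2 is double-bonded to O1, and a fluoromethyl group sits on C2.

Two carbon ends of the diene meet two ends of the carbonyl group, and that allows two connectivities. On the para connectivity, drawn as `O=S(=O)(c1ccccc1)[C:6]([CH:8]=[CH2:3])=[CH2:5].FC[CH:2]=[O:1]>>O=S(=O)(c1ccccc1)[C:6]1=[CH:8][CH2:3][C@H:2](CF)[O:1][CH2:5]1`, C3-C2 and C5-O1 form. O1 then lies on C5, beside the sulfonyl-bearing carbon, and C2 lies on C3. On the meta connectivity, drawn as `O=S(=O)(c1ccccc1)[C:6]([CH:8]=[CH2:3])=[CH2:5].FC[CH:2]=[O:1]>>O=S(=O)(c1ccccc1)[C:6]1=[CH:8][CH2:3][O:1][C@@H:2](CF)[CH2:5]1`, C5-C2 and C3-O1 form. C2 and its fluoromethyl group then lie on the carbon beside C6. In both connectivities C2-O1 drops to a single bond, C6-C5 and C3-C8 drop to single bonds, and C6-C8 rises to a double bond. The drawn ring runs C6, C8, C3, C2, O1, C5 in the para products and C6, C8, C3, O1, C2, C5 in the meta products, and the sulfonyl group stays on C6. Each connectivity comes as an exo and an endo path, and the two products of a pair are drawn as mirror images, but each path gives both enantiomers. All four paths start from the same two molecules.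

From these structures one would expect the sulfonyl group on C6 to polarise the diene and to make C5 its most electrophilic end. The forecaster reasoned that O1 would be the nucleophilic end of the aldehyde and that the para paths would match this polarisation. The forecaster argued that the meta paths would be electronically less favourable and that they would press C2 and its fluoromethyl arm against the sulfonyl group. Both para paths should therefore lie below both meta paths. Within each pair the forecaster judged that the endo geometry would bring the fluoromethyl group close to the sulfonyl group and add repulsion. Exo should therefore edge out endo for both connectivities. The barriers would rise from the exo para path through the endo para path and the exo meta path to the endo meta path.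

Here the level is ωB97M-V/def2-TZVP//B3LYP-D3(BJ)/def2-SVP in the gas phase, energies are told in electronic energy and a barrier is measured from the separated molecules, save where something else is named. The blind forecast that the barriers would rise in the order the exo para path, the endo para path, the exo meta path and the endo meta path does not hold: in rising order of the barrier in electronic energy above the separated molecules at ωB97M-V/def2-TZVP//B3LYP-D3(BJ)/def2-SVP in the gas phase: the endo para path, 17.2 kcal/mol; the exo para path, 19.9 kcal/mol; the endo meta path, 21.2 kcal/mol, and the exo meta path, 21.6 kcal/mol, about the same.

The four saddle points can now be followed one at a time. By bond order is meant the Wiberg bond order in the IAO basis, at B3LYP-D3(BJ)/def2-SVP. The exo para path shows C3-C2 at 2.08 Å and C5-O1 at 2.00 Å at the transition state of the exo para path. Its saddle point has a synchronicity of 0.91 at the transition state of the exo para path, and on average the two forming bonds stand at 41% of their change in bond order at the transition state of the exo para path. The exo meta path shows C5-C2 at 2.09 Å and C3-O1 at 2.03 Å at the transition state of the exo meta path. Its saddle point has a synchronicity of 0.91 at the transition state of the exo meta path, and on average the two forming bonds stand at 40% of their change in bond order at the transition state of the exo meta path. The endo para path shows C3-C2 at 2.08 Å and C5-O1 at 1.99 Å at the transition state of the endo para path. Its saddle point has a synchronicity of 0.94 at the transition state of the endo para path, and on average the two forming bonds stand at 41% of their change in bond order at the transition state of the endo para path. The endo meta path shows C5-C2 at 2.07 Å and C3-O1 at 2.02 Å at the transition state of the endo meta path. Its saddle point has a synchronicity of 0.90 at the transition state of the endo meta path, and on average the two forming bonds stand at 41% of their change in bond order at the transition state of the endo meta path. The transition state is central in all four paths.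

The two para paths share one connectivity and part as exo and endo. Between them, the barrier in electronic energy above the separated molecules at ωB97M-V/def2-TZVP//B3LYP-D3(BJ)/def2-SVP in the gas phase of the endo para path lies 2.7 kcal/mol below that of the exo para path. The endo para path is favoured over the exo para path, of the paths computed. Across the two connectivities on the endo side, the barrier in electronic energy above the separated molecules at ωB97M-V/def2-TZVP//B3LYP-D3(BJ)/def2-SVP in the gas phase of the endo para path lies 4.0 kcal/mol below that of the endo meta path. The series as a whole shows a range of 4.4 kcal/mol between the lowest and the highest value of the barrier in electronic energy above the separated molecules at ωB97M-V/def2-TZVP//B3LYP-D3(BJ)/def2-SVP in the gas phase in the series.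

The ring products come next. The exo para path ends in `O=S(=O)(C1=CC[C@H](CF)OC1)c1ccccc1`, with a reaction energy on the exo para path of -33.7 kcal/mol in electronic energy between the separate, relaxed molecules of the two sides at ωB97M-V/def2-TZVP//B3LYP-D3(BJ)/def2-SVP in the gas phase. The exo meta path ends in `O=S(=O)(C1=CCO[C@@H](CF)C1)c1ccccc1`, with a reaction energy on the exo meta path of -34.6 kcal/mol in electronic energy between the separate, relaxed molecules of the two sides at ωB97M-V/def2-TZVP//B3LYP-D3(BJ)/def2-SVP in the gas phase. The endo para path ends in `O=S(=O)(C1=CC[C@@H](CF)OC1)c1ccccc1`, with a reaction energy on the endo para path of -33.7 kcal/mol in electronic energy between the separate, relaxed molecules of the two sides at ωB97M-V/def2-TZVP//B3LYP-D3(BJ)/def2-SVP in the gas phase. The endo meta path ends in `O=S(=O)(C1=CCO[C@H](CF)C1)c1ccccc1`, with a reaction energy on the endo meta path of -33.2 kcal/mol in electronic energy between the separate, relaxed molecules of the two sides at ωB97M-V/def2-TZVP//B3LYP-D3(BJ)/def2-SVP in the gas phase. The gap in energy between the enantiomeric meta products can only come from the conformers computed.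

A second set of barrier values accompanies the optimised structures. The exo para path comes to a 13.7 kcal/mol barrier in electronic energy above the separated molecules at B3LYP-D3(BJ)/def2-SVP in the gas phase on the exo para path. The exo meta path comes to a 15.5 kcal/mol barrier in electronic energy above the separated molecules at B3LYP-D3(BJ)/def2-SVP in the gas phase on the exo meta path. The endo para path comes to an 11.4 kcal/mol barrier in electronic energy above the separated molecules at B3LYP-D3(BJ)/def2-SVP in the gas phase on the endo para path. The endo meta path comes to a 12.8 kcal/mol barrier in electronic energy above the separated molecules at B3LYP-D3(BJ)/def2-SVP in the gas phase on the endo meta path.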